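Which bonds have to be made and broken between the labelled atoms can be read from the reaction as drawn: `CC(C)/[CH:1]=[S+:8]/[O-:2].C[C:4](C)=[CH:7]C(F)F>>CC(C)[C@H:1]1[S:8][O:2][C:4](C)(C)[C@H:7]1C(F)F`. As drawn, from left to right, this step is a 1,3-dipolar cycloaddition of a sulfine (a thiocarbonyl oxide) to an alkene. This sulfine has two forms, and this step starts from the one with the larger group on carbon across from the oxygen; its barrier and reaction energy count from that form alone. The sulfine `CC(C)/[CH:1]=[S+:8]/[O-:2]` carries an isopropyl group and one hydrogen on C1, which is double-bonded to S8; S8 bears the formal positive charge and O2, bonded to S8, the formal negative charge. The alkene `C[C:4](C)=[CH:7]C(F)F` has two methyl groups on C4 and, on C7, one hydrogen and a difluoromethyl group. Between these two molecules C1-C7 forms, joining the carbon of the sulfine to the alkene carbon that bears the difluoromethyl group, and O2-C4 forms, joining the oxygen to the alkene carbon that bears the two methyl groups. C1-S8 drops to a single bond, and C7-C4 drops to a single bond. The product `CC(C)[C@H:1]1[S:8][O:2][C:4](C)(C)[C@H:7]1C(F)F` is a five-membered ring with the ring atoms C1, S8, O2, C4 and C7 in that sequence, and it carries no formal charge on S8 or O2. In it C1 and C7 are drawn as stereocentres, each with one hydrogen. Nothing was optimised in a solvent model: the gas-phase geometries are kept, and the energy in such a model is computed on them as they are; barriers are heights above the separated molecules; every barrier here is an electronic energy at B3LYP-D3(BJ)/def2-SVP. From the gas phase to a conductor-like polarizable continuum model of toluene this step's barrier goes from 3.6 kcal/mol to 5.7 kcal/mol, a shift of +2.1 kcal/mol with the change of medium. In the class as counted, 492 steps, this change of medium moves the barrier by +1.3 kcal/mol in the median; +0.7 kcal/mol to +1.9 kcal/mol covers eight of ten steps; this step is one of the counted; it lies above that span. With a further step of the class in view, its barrier in the gas phase plus 1.3 kcal/mol stands for the one in the conductor-like model of toluene; the margin that goes with the estimate is 0.6 kcal/mol (so far does the span reach from its median); that margin is on the change of medium alone. This step's barrier by the rule is 3.6 kcal/mol plus 1.3 kcal/mol, which is 4.9 kcal/mol, beside 5.7 kcal/mol computed in the conductor-like model of toluene, so that 0.8 kcal/mol lies between the two, outside the margin; the barrier in the gas phase, left as it is, lies 2.1 kcal/mol from the value computed in the conductor-like model of toluene. A basis as small as def2-SVP describes oxidised sulfur poorly. On the same geometries the more reliable ωB97M-V/def2-TZVP gives this step a gas-phase barrier of 16.1 kcal/mol.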